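At the reactant end of the path, before any bond has started to change, the atoms stand as on the left of the reaction `CCO[CH2:3][C:6][Cl:5]>>CCO/[CH:3]=[CH:6]\[Cl:5]`. The step drawn here, read from left to right, is a 1,2-shift of hydrogen in a singlet carbene. The reactant, `CCO[CH2:3][C:6][Cl:5]`, is an open chain. An ethyl group and an oxygen atom make up its ethoxy group, and that oxygen is bonded to C3. C3 carries two hydrogens, H3 and one unnamed hydrogen, and it is bonded to C6. C6 is the carbene carbon: it carries two drawn bonds, one to C3 and one to Cl5, and it carries no hydrogen. The product, `CCO/[CH:3]=[CH:6]\[Cl:5]`, holds the same atoms and is an alkene, with C3 and C6 as its two doubly bonded carbons. In this product, C3 bears the ethoxy group and the unnamed hydrogen, while C6 bears Cl5 and the former H3. As drawn, the ethoxy group and Cl5 stand on the same side of the double bond.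

Setting the two sides against each other gives the changes in bonding. H3-C6 forms and H3-C3 breaks, and in this way H3 passes between two neighbouring carbons. C3-C6 rises to a double bond. C6-Cl5 is drawn as a single bond on both sides, and so is the carbon-oxygen bond at C3. The ethyl group is drawn the same way on both sides. The reacting atoms are therefore H3, C3 and C6, and each of the two carbons bears one group beyond the hydrogens. On C3, the carbon that gives up H3, sits the ethoxy group, attached directly through its oxygen. On C6, the carbon that takes up H3, sits the chlorine atom Cl5. The unnamed hydrogen remains on C3 on both sides. Neither structure contains a ring, and neither shows a formal charge. At B3LYP-D3(BJ)/def2-SVP in the gas phase: electronic energies, counted from the minimum at the reactant end of the path; a bond's progress is the share made of its change in Wiberg bond order between the path's two ends. The step has a barrier of 4.1 kcal/mol and a reaction energy of -63.6 kcal/mol. The saddle point has H3-C6 at 1.48 Å (bond order 0.32) and H3-C3 at 1.24 Å (bond order 0.58). 32%: so far, on the mean, the two forming and breaking bonds have come at the saddle point; over 74 steps of the class, computed alike, the median is 48%, and the middle eight tenths run from 38% to 52%: this step lies under the lower end of that span. Of these steps the half with a reaction energy of -53.6 kcal/mol or under has its saddle points at a median of 44%, the other half at 51%: in this class the bonds have come less far at the saddle points of the more downhill steps; this step is of the more downhill half. Three classes, computed alike and ordered by their median reaction energies, each with that median and, behind it, the median of how far the bonds have come at its saddle points: this step's own class, 74 steps: -53.6 kcal/mol, 48%; 195 steps of the kind a rearrangement of an isocyanide to a nitrile: -19.3 kcal/mol, 61%; 45 steps of the kind a 1,3-silyl shift of an allylsilane: +4.2 kcal/mol, 52%. On a next step of this step's class allow for 10 points to either side of the class's median: eight of ten or more of its steps lie within that; less far the more downhill that next step is.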